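`CC(=O)OCc1cc(C)[c:2]([N:7]=[N+:6]=[N-:5])[n:1]c1`

Notes to self on this step. The azide group sits on C2 through N7, and C2 is bonded directly to the ring nitrogen N1. The chain runs N7, N6, N5, with the formal positive charge on N6 and the formal negative charge on the terminal N5. The other ring neighbour of C2 carries a methyl group. The ring carbon opposite C2 carries the acetoxymethyl group, so the ester stays out at the far end of the ring, away from the azide. The carbon next to N1 on its other side carries only hydrogen.

The whole change as drawn: `CC(=O)OCc1cc(C)[c:2]([N:7]=[N+:6]=[N-:5])[n:1]c1>>CC(=O)OCc1cc(C)[c:2]2[n:1](c1)[n:5][n:6][n:7]2`

The step drawn here, read from left to right, is an azide-tetrazole ring closure.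

Reading the two sides, N1-N5 is the new bond, and nothing is drawn as breaking. The product as drawn has a five-membered ring fused to the six-membered ring, and it carries no formal charges.

The saddle point and the minima on both sides were optimised at B3LYP-D3(BJ)/def2-SVP. Every other level here is a single point on those geometries. So the open questions are plain ones. How high is the barrier at each level? What sign does the reaction energy take at each level? How far apart do the numbers lie from one level to the next?

Here the level is B3LYP-D3(BJ)/def2-SVP in the gas phase, energies are told in electronic energy and a barrier is measured from the reactant at its lowest located minimum, save where something else is named.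

Start with the level of the geometries: the calculation arrives at a barrier of 19.9 kcal/mol at B3LYP-D3(BJ)/def2-SVP in the gas phase, in electronic energy, above the reactant at its lowest located minimum. The first single point brings a barrier of 17.8 kcal/mol at B3LYP/6-31G(d)//B3LYP-D3(BJ)/def2-SVP in the gas phase, in electronic energy, above the reactant at its lowest located minimum. The second single point brings a barrier of 17.2 kcal/mol at B3LYP-D3(BJ)/6-31G(d)//B3LYP-D3(BJ)/def2-SVP in the gas phase, in electronic energy, above the reactant at its lowest located minimum.

Now the reaction energies, taken in the same order. The optimisation level itself comes with a 0.5 kcal/mol reaction energy at B3LYP-D3(BJ)/def2-SVP in the gas phase, in electronic energy, between the reactant and the product, each at its lowest located minimum. The first single point comes with a -2.3 kcal/mol reaction energy at B3LYP/6-31G(d)//B3LYP-D3(BJ)/def2-SVP in the gas phase, in electronic energy, between the reactant and the product, each at its lowest located minimum. The second comes with a -2.8 kcal/mol reaction energy at B3LYP-D3(BJ)/6-31G(d)//B3LYP-D3(BJ)/def2-SVP in the gas phase, in electronic energy, between the reactant and the product, each at its lowest located minimum.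

Now the shifts in the barrier, same order again. Set against B3LYP-D3(BJ)/def2-SVP, B3LYP/6-31G(d)//B3LYP-D3(BJ)/def2-SVP lowers the barrier, counted from the reactant at its lowest located minimum, by 2.1 kcal/mol; both barriers are in electronic energy in the gas phase. For the second single point, set against B3LYP-D3(BJ)/def2-SVP, B3LYP-D3(BJ)/6-31G(d)//B3LYP-D3(BJ)/def2-SVP lowers the barrier, counted from the reactant at its lowest located minimum, by 2.7 kcal/mol; both barriers are in electronic energy in the gas phase.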